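The methoxy member as drawn: `CO[CH:8]=[C:6]=O.COC(=O)OC[CH:2]=[O:3]>>COC(=O)OC[C@@H:2]1[C@H:8](OC)[C:6](=O)[O:3]1`. The fluoro member as drawn: `O=[C:6]=[CH:8]F.COC(=O)OC[CH:2]=[O:3]>>COC(=O)OC[C@@H:2]1[C@H:8](F)[C:6](=O)[O:3]1`. Taken from left to right as drawn, the one reaction is a [2+2] cycloaddition of a ketene with a carbonyl compound to a beta-lactone and so is the other.

Same in both: the aldehyde `COC(=O)OC[CH:2]=[O:3]` on the left-hand side, with C2 as its carbonyl carbon and O3 as its carbonyl oxygen. Its partner on the left is `CO[CH:8]=[C:6]=O` in the methoxy member and `O=[C:6]=[CH:8]F` in the fluoro member. In each, C6 is double-bonded to oxygen and to C8, and C8 carries one hydrogen and the group that varies. The right-hand side of each member is a single molecule built on a four-membered ring. The ring atoms are C2, C8, C6 and O3, and C2 and C8 are drawn there as stereocentres. Two bonds form, present on the right and absent on the left: C8-C2 and C6-O3. C8-C6 drops to a single bond, and C2-O3 drops to a single bond as well. The one changed group is the methoxy group of the methoxy member, which is the fluoro group in the fluoro member. It sits directly on C8 on both sides, so it is on an atom whose bonds change. On the right, that atom is part of the new bond C8-C2 and is next to C6, which carries the new bond C6-O3.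

A reaction energy is, for both members, the difference between the separate, relaxed molecules of the two sides, left-hand side subtracted from right-hand side; the four numbers rest on the structures optimised at B3LYP-D3(BJ)/def2-SVP; gas phase and electronic energy are common to the four reaction energies; which member has the lower, that is the more negative, reaction energy is said only for differences above 1.0 kcal/mol. The reaction energies at B3LYP/def2-SVP are -38.2 kcal/mol (the methoxy member) and -41.1 kcal/mol (the fluoro member); the fluoro member's reaction energy is the lower of the two, by 2.9 kcal/mol. For the reaction energy at B3LYP-D3(BJ)/def2-SVP the calculation returns -42.8 kcal/mol for the methoxy member and -44.8 kcal/mol for the fluoro member: a difference of 2.0 kcal/mol, and the fluoro member lies lower. Run the fluoro member's reaction forwards and the methoxy member's backwards, on paper: the energy of that exchange is the fluoro member's reaction energy less the methoxy member's. The shifts from B3LYP/def2-SVP to B3LYP-D3(BJ)/def2-SVP are -4.6 kcal/mol (the methoxy member) and -3.7 kcal/mol (the fluoro member); the difference was -2.9 kcal/mol and becomes -2.0 kcal/mol: a change of 0.9 kcal/mol. The count for this class covers 461 pairs built from 357 reactions: the median sizes are 5.4 kcal/mol for the shift of a reaction energy and 0.9 kcal/mol for the change of a difference; in eight pairs out of ten the change stays at 1.5 kcal/mol or less; of 396 pairs with a lower member at B3LYP/def2-SVP, that member is still the lower at B3LYP-D3(BJ)/def2-SVP in 379, the other one in none, and the call is too close in 17; this pair was itself counted. For a pair of the class that was not counted, take the difference at B3LYP-D3(BJ)/def2-SVP to be its value at B3LYP/def2-SVP: within 1.5 kcal/mol of that value eight times out of ten; of the 396 ranked pairs the ranking survives in 379; one reaction energy alone shifts by 5.4 kcal/mol in the median, at least double the 0.9 kcal/mol of a difference; what is measured is the change of level, not the error of either level. For this pair the rule is off by 0.9 kcal/mol, a miss within the 1.5 kcal/mol that covers eight pairs in ten; the fluoro member stays the lower member, at B3LYP/def2-SVP and at B3LYP-D3(BJ)/def2-SVP.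

How often such an estimate holds was counted on some computed cases of the class; for further cases it may hold less often.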